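A: Here is the drawing: `CCOc1cc[c:8]([N:5]=[N+:1]=[N-:7])[n:3]c1>>CCOc1cc[c:8]2[n:5][n:1][n:7][n:3]2c1`. The forecaster thought that the lone pair on the ring nitrogen N3 would attack the azide terminus N7. It pictured the azide bending out of its linear shape during that attack.

B: What can be read off the structures alone?

A: C8 carries the azide through N5, with N1 in the middle and N7 at the end. N3 is the ring nitrogen next to C8, and the ethoxy group stands across the ring from C8. As drawn, the only bond that forms is N3-N7, and no bond breaks. The product has a five-membered ring of four nitrogens and one carbon, fused to the six-membered ring. The step drawn here, read from left to right, is an azide-tetrazole ring closure.

B: What would the ethoxy group do to the height of the climb?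

A: The forecaster reasoned that its oxygen lone pair would push electron density into the ring. It reasoned that this should make N3 a better nucleophile and the attack on N7 cheaper. The forecaster concluded that the barrier should sit a little under that of the same ring without the ethoxy group.

B: And where would the saddle point sit along the path?

A: The forecaster thought that the azide would have to pay for its bending before the new ring gave anything back. It concluded that the transition state should be central. The forecaster expected N3-N7 at that point to lie between a mere contact and the finished bond.

B: Then to the calculation. What is the footing, and what does the path look like?

A: Energies are given in free energy (low modes after Grimme, 1 M) at ωB97M-V/def2-TZVP//B3LYP-D3(BJ)/def2-SVP in the gas phase, unless something else is named, and a barrier is counted from the minimum at the reactant end of the path. The path has a single stage.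

B: How high is the climb?

A: The calculation gives a 20.4 kcal/mol barrier in free energy (low modes after Grimme, 1 M) above the minimum at the reactant end of the path at ωB97M-V/def2-TZVP//B3LYP-D3(BJ)/def2-SVP in the gas phase. The blind forecast of 22.0 kcal/mol for the barrier in free energy (low modes after Grimme, 1 M) above the minimum at the reactant end of the path at ωB97M-V/def2-TZVP//B3LYP-D3(BJ)/def2-SVP in the gas phase lies 1.6 kcal/mol over the calculated value and counts as a hit.

B: And the balance of the whole step?

A: For that, the computed path has a reaction energy in free energy (low modes after Grimme, 1 M) between the minima at the two ends of the path at ωB97M-V/def2-TZVP//B3LYP-D3(BJ)/def2-SVP in the gas phase that comes to -3.2 kcal/mol.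

B: Now the new bond at the saddle point.

A: The optimised structure has N3-N7 at 1.97 Å at the transition state. The forecast of 2.00 Å for N3-N7 is 0.03 Å longer than the calculated value and counts as a hit.

B: And once the ring has closed?

A: The path ends with N3-N7 at 1.35 Å at the product end of the path.

B: What do the two atoms of the new bond carry?

A: The charges are IAO charges and the bond orders are of Wiberg's kind, in the IAO basis, at B3LYP-D3(BJ)/def2-SVP. The calculation places -0.30 e on N3 at the reactant end of the path and -0.17 e on N3 at the transition state. For the azide terminus, the corresponding pair is -0.15 e on N7 at the reactant end of the path and -0.09 e on N7 at the transition state.

B: How far have the bonds come at the saddle point?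

A: The structure there shows a bond order of 0.46 for N3-N7, a bond order of 1.16 for C8-N5 and a bond order of 2.07 for N1-N7. N3-N7 has made 37% of its change in bond order. The blind forecast that the transition state would be central does not hold: the transition state is early.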